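Notes to self, start with the groups in `C[N:1]=[N+:3]=[N-:6].C[C:2](C)=[CH:4]C1OCCO1>>C[N:1]1[N:3]=[N:6][C@H:4](C2OCCO2)[C:2]1(C)C`: a methyl group sits on N1, the nitrogen at one end of the azide. N3 is the middle nitrogen, with the formal plus charge, and N6 is the other end, with the formal minus charge. On the alkene side, C2 carries two methyl groups and no hydrogen. C4 carries one hydrogen and is joined to a carbon of a five-membered ring with two oxygens, and that ring is drawn the same on both sides of the arrow. Two bonds must form, N1-C2 and N6-C4. C2-C4 drops to a single bond, and so does N1-N3. In the drawn product, N1, N3, N6, C4 and C2 make a new five-membered ring.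

The step drawn here, read from left to right, is a 1,3-dipolar cycloaddition of an azide to an alkene.

At the saddle point the reacting atoms form a ring of five atoms. That saddle point and the minima on both sides were optimised at B3LYP-D3(BJ)/def2-SVP, and each other level here is a single point on those structures. How high is the saddle point at the level that found it? What does each other level give for that same saddle point? How far does each of those numbers stand from the first?

What follows is electronic energy at B3LYP-D3(BJ)/def2-SVP in the gas phase, with each barrier counted from the separated molecules, wherever nothing else is named. For the geometry's own level, the climb to the saddle point comes out as a barrier of 11.9 kcal/mol above the separated molecules, in electronic energy at B3LYP-D3(BJ)/def2-SVP in the gas phase. Staying with the names closest to it, one single point brings a barrier of 20.2 kcal/mol above the separated molecules, in electronic energy at B3LYP/def2-SVP//B3LYP-D3(BJ)/def2-SVP in the gas phase. Another basis set brings a barrier of 11.9 kcal/mol above the separated molecules, in electronic energy at B3LYP-D3(BJ)/6-31G(d)//B3LYP-D3(BJ)/def2-SVP in the gas phase. A different functional has a barrier of 15.9 kcal/mol above the separated molecules, in electronic energy at M06-2X/6-31G(d)//B3LYP-D3(BJ)/def2-SVP in the gas phase on one basis set and a barrier of 21.1 kcal/mol above the separated molecules, in electronic energy at M06-2X/def2-TZVP//B3LYP-D3(BJ)/def2-SVP in the gas phase on another. The remaining functional stands at a barrier of 12.4 kcal/mol above the separated molecules, in electronic energy at PBE0-D3(BJ)/def2-SVP//B3LYP-D3(BJ)/def2-SVP in the gas phase.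

Now the two ends of the path, product against reactants. The geometry's own level has a reaction energy that comes to -31.7 kcal/mol between the separate, relaxed molecules of the two sides, in electronic energy at B3LYP-D3(BJ)/def2-SVP in the gas phase. Next in the same order comes a reaction energy that comes to -23.1 kcal/mol between the separate, relaxed molecules of the two sides, in electronic energy at B3LYP/def2-SVP//B3LYP-D3(BJ)/def2-SVP in the gas phase, and then a reaction energy that comes to -31.8 kcal/mol between the separate, relaxed molecules of the two sides, in electronic energy at B3LYP-D3(BJ)/6-31G(d)//B3LYP-D3(BJ)/def2-SVP in the gas phase. The different functional brings a reaction energy that comes to -38.8 kcal/mol between the separate, relaxed molecules of the two sides, in electronic energy at M06-2X/6-31G(d)//B3LYP-D3(BJ)/def2-SVP in the gas phase on one basis set and a reaction energy that comes to -31.0 kcal/mol between the separate, relaxed molecules of the two sides, in electronic energy at M06-2X/def2-TZVP//B3LYP-D3(BJ)/def2-SVP in the gas phase on the other. The remaining functional has a reaction energy that comes to -38.9 kcal/mol between the separate, relaxed molecules of the two sides, in electronic energy at PBE0-D3(BJ)/def2-SVP//B3LYP-D3(BJ)/def2-SVP in the gas phase.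

Back to the barriers, to see how far each level stands from the geometry's own, in the same order of levels. To begin with, set against B3LYP-D3(BJ)/def2-SVP, B3LYP/def2-SVP//B3LYP-D3(BJ)/def2-SVP raises the barrier, counted from the separated molecules, by 8.3 kcal/mol; both barriers are in electronic energy in the gas phase. For the other basis set, set against B3LYP-D3(BJ)/def2-SVP, B3LYP-D3(BJ)/6-31G(d)//B3LYP-D3(BJ)/def2-SVP moves the barrier, counted from the separated molecules, by 0.0 kcal/mol: the two values count as about the same; both barriers are in electronic energy in the gas phase. Turning to the different functional, set against B3LYP-D3(BJ)/def2-SVP, M06-2X/6-31G(d)//B3LYP-D3(BJ)/def2-SVP raises the barrier, counted from the separated molecules, by 4.0 kcal/mol; both barriers are in electronic energy in the gas phase. On its second basis set, set against B3LYP-D3(BJ)/def2-SVP, M06-2X/def2-TZVP//B3LYP-D3(BJ)/def2-SVP raises the barrier, counted from the separated molecules, by 9.2 kcal/mol; both barriers are in electronic energy in the gas phase. That leaves one entry for these notes: set against B3LYP-D3(BJ)/def2-SVP, PBE0-D3(BJ)/def2-SVP//B3LYP-D3(BJ)/def2-SVP moves the barrier, counted from the separated molecules, by 0.5 kcal/mol: the two values count as about the same; both barriers are in electronic energy in the gas phase.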